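Notes to self, starting from the drawing. In `[H]/N=[CH:6]\[C:8]([NH2:4])=[O:3]`, C8 is a carbonyl carbon: it bears a double bond to O3, the amino group on N4, and C6, and it has no hydrogen. Next to it, C6 is an imine carbon: it bears one hydrogen, C8, and a double bond to an unlabelled nitrogen, which carries one hydrogen of its own. N4 has two hydrogens. So the reactant is a primary amide with an imine carbon attached to its carbonyl carbon, an open chain of five heavy atoms with no ring anywhere. The step as drawn is `[H]/N=[CH:6]\[C:8](=[O:3])[NH2:4]>>[O+:3]#[C-:8].[H]/N=[CH:6]\[NH2:4]`. By its class are meant the steps of two public data sets, computed anew, that share its pattern of bonds formed, broken and changed in order between the same elements. Here the right-hand side holds two molecules, carbon monoxide `[C-:8]#[O+:3]` and formamidine `[H]/N=[CH:6]\[NH2:4]`. The amino nitrogen changes partner: N4-C6 forms and C8-N4 breaks. C8-C6 breaks in the same step, which leaves C8 bonded to O3 alone. C8-O3 rises to a triple bond, and the drawing puts a formal negative charge on C8 and a formal positive charge on O3. In formamidine, C6 now bears the amino group on N4, next to the hydrogen and the imine double bond that it had in the reactant. The two hydrogens on N4 and the one on the imine nitrogen stay where they are drawn, so no hydrogen changes atom in this step. At the saddle point, the calculation has three of the four labelled atoms in a ring, with a bond that changes lying outside it. Electronic energies in the gas phase, barriers from the minimum at the reactant end of the path; both levels on geometries from B3LYP-D3(BJ)/def2-SVP. At B3LYP/def2-SVP this step's barrier is 84.7 kcal/mol, at B3LYP-D3(BJ)/def2-SVP 85.0 kcal/mol: a move by +0.3 kcal/mol. Eight of ten of the 58 steps of its class computed alike show a move between -1.3 kcal/mol and -0.1 kcal/mol, with a median of -0.6 kcal/mol: this step lies over the upper end of that span. What to allow for on a next step of this class computed alike: 0.7 kcal/mol around the barrier at B3LYP/def2-SVP with the class's median added, as in eight of ten or more of these steps. On this step itself 84.7 kcal/mol with the median added gives 84.1 kcal/mol, 0.9 kcal/mol from the 85.0 kcal/mol at B3LYP-D3(BJ)/def2-SVP: outside that allowance; without the median added the miss is 0.3 kcal/mol; this step is one of the 58 steps counted.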